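Which bonds change when this ring passes its hydrogens to the alkene, and how far apart do two kinds of calculation put the barrier?

Start with what sits at the atoms that react. In the ring molecule `O=C([C:9]1=C[CH:3]=[CH:10][CH2:12][CH2:5]1)C(F)(F)F`, C9 carries a trifluoroacetyl group, and C5 is the methylene carbon next to C9. C12, the other methylene carbon, stands between C5 and C10. In the partner `N#C/[CH:2]=[CH:11]/C#N`, C2 and C11 are the two carbons of the double bond. Each of them carries one cyano group and one hydrogen, and the two cyano groups are trans as drawn. The whole reaction, with its labels, is `O=C(C(F)(F)F)[C:9]1=C[CH:3]=[CH:10][CH2:12][CH2:5]1.N#C/[CH:2]=[CH:11]/C#N>>O=C(C(F)(F)F)[c:9]1c[cH:3][cH:10][cH:12][cH:5]1.N#C[CH2:2][CH2:11]C#N`. The step drawn here, read from left to right, is a transfer of two hydrogens from a dihydroarene to an alkene, drawn as one step.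

Now read the ring. C9, an unlabelled carbon, C3, C10, C12 and C5 close a six-membered ring. Two double bonds stand in it as drawn: one joins C9 to the unlabelled carbon, and the other is C3-C10. C5 and C12 each carry two hydrogens, and one hydrogen from each takes part. The bonds C5-H5 and H12-C12 break. On the alkene, H12-C2 and H5-C11 form, and C2-C11 drops to a single bond. In the ring, C12-C5, C12-C10 and C5-C9 gain double-bond character, and C3-C10 loses double-bond character. No carbon-carbon bond forms or breaks, and the trifluoroacetyl group and both cyano groups hold none of the changing bonds. New in the product `O=C([c:9]1c[cH:3][cH:10][cH:12][cH:5]1)C(F)(F)F` is the benzene ring, which bears the trifluoroacetyl group on C9. New in the product `N#C[CH2:2][CH2:11]C#N` are the two methylene carbons C2 and C11, joined by a single bond, each bearing its cyano group.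

Barriers from the separated molecules, in electronic energy, in the gas phase, on geometries optimised at B3LYP-D3(BJ)/def2-SVP. 21.2 kcal/mol at B3LYP-D3(BJ)/def2-SVP, 31.6 kcal/mol at ωB97M-V/def2-TZVP: this step's barrier moves by +10.4 kcal/mol between the two. The 33 steps of its class computed alike show +11.4 kcal/mol in the median for that change, eight of ten between +10.8 kcal/mol and +11.9 kcal/mol: this step lies under the lower end of that span. A next step of this class computed alike: its barrier at B3LYP-D3(BJ)/def2-SVP plus the class's median, give or take 0.6 kcal/mol, is what to expect at ωB97M-V/def2-TZVP: it held in eight of ten or more of these steps. On this step itself 21.2 kcal/mol with the median added gives 32.6 kcal/mol, 1.0 kcal/mol from the 31.6 kcal/mol at ωB97M-V/def2-TZVP: outside that allowance; without the median added the miss is 10.4 kcal/mol; this step is one of the 33 steps counted.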